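`CO[C:6](C)=[C:9]=O.CCC[CH:8]=[O:7]`

Ketene plus aldehyde, notes for later. On the ketene, C6 carries a methoxy group and a methyl group and is double-bonded to C9, the central ketene carbon, whose other double bond goes to an unlabelled oxygen. On the aldehyde, C8 bears a propyl chain and one hydrogen and is double-bonded to O7. Written out, the reaction is `CO[C:6](C)=[C:9]=O.CCC[CH:8]=[O:7]>>CCC[C@@H:8]1[C@:6](C)(OC)[C:9](=O)[O:7]1`.

Now go through what the drawing demands. The product is a four-membered lactone: one oxygen and three carbons in the ring, and a carbonyl oxygen outside it. Walking round the ring gives O7, C9, C6, C8 and back to O7. C6-C8 forms, joining the substituted ketene carbon to the aldehyde carbon. C9-O7 forms, joining the central ketene carbon to the aldehyde oxygen. C6-C9 drops to a single bond, and C8-O7 drops to a single bond. Every one of C6, C9, C8 and O7 stands at one new bond and at one bond that drops to a single bond. C9 keeps its double bond to the unlabelled oxygen, so it ends up as the lactone carbonyl carbon. The methoxy and methyl groups stay on C6, whose four neighbours in the product are the methyl carbon, the methoxy oxygen, C8 and C9. The propyl chain and the hydrogen stay on C8, whose neighbours are that chain, the hydrogen, C6 and O7. C6 and C8 are the two stereocentres of the product as drawn. Every atom of both reactants ends up in the product, and the drawn structures carry no formal charges. Two molecules go in and one ring comes out.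

No structure was relaxed in a solvent: each number there rests on single points at the gas-phase geometries and is set against the gas phase; energies are electronic, at B3LYP-D3(BJ)/def2-SVP, the barrier counted from the complex of the two partners; 0.5 kcal/mol or less counts as about the same. For this step the calculation gives a barrier of 17.2 kcal/mol in the gas phase. For acetonitrile, the conductor-like model leaves the barrier unchanged to the tenth of a kcal/mol; SMD lowers it by 0.1 kcal/mol: both count as about the same as in the gas phase. For toluene, the conductor-like model leaves the barrier unchanged to the tenth of a kcal/mol; SMD raises it by 0.1 kcal/mol: both count as about the same as in the gas phase. Acetonitrile and toluene leave the barrier about where the other does, 0.0 kcal/mol apart, both in the conductor-like model. Charges are IAO charges. The labelled atoms as drawn are C6 and C9, the two ketene carbons, and C8 and O7, the aldehyde carbon and oxygen; C6-C8 and C9-O7 form, and C6-C9 and C8-O7 each drop to a single bond. At the transition state the labelled atoms bear about as much charge, signs aside, as at the reactant end of the path. Take 100 steps computed alike whose labelled atoms bear about as much charge, signs aside, at the transition state: acetonitrile in the conductor-like model lowers the barrier in 51 of them, leaves it about the same in 33 and raises it in 16; this step is among the 33 with about the same barrier; in SMD acetonitrile leaves this step's barrier about the same.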